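Let us start from the drawing on the board, just as it reached the forecaster: `CN(C)[C:4]([O:8][C@@H:3](C(=O)C(F)(F)F)[CH:6]=[CH2:1])=[CH2:9]>>CN(C)[C:4](=[O:8])[CH2:9][CH2:1]/[CH:6]=[CH:3]\C(=O)C(F)(F)F`. The forecaster thought the two substituents should make this step easy. The step drawn here, read from left to right, is a Claisen-type [3,3]-sigmatropic rearrangement of an allyl vinyl or allyl aryl ether, sulfide or amine.

Before going on with that thought, we read the drawing slowly. C4 carries the dimethylamino group, a single bond to O8 and a double bond to C9. O8 is joined to C3, and C3 bears the trifluoroacetyl group and the double bond C6-C1. Read from left to right, C9-C1 forms and O8-C3 breaks. C4-O8 rises to a double bond and C3-C6 rises to a double bond. C9-C4 drops to a single bond and C6-C1 drops to a single bond. The reacting atoms C9, C4, O8, C3, C6 and C1 make up a ring of six.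

Now the forecaster's argument, taken one group at a time. The forecaster reasoned that the dimethylamino group should push electron density into C4-C9 and ease the departure of O8 from C3. The forecaster argued that the trifluoroacetyl group should weaken O8-C3 and let the incipient C3-C6 double bond conjugate with the ketone. Both effects were expected to bring the barrier below that of the unsubstituted allyl vinyl ether. The forecaster judged that O8-C3 would be strongly stretched under this push from both sides, and that C9-C1 would still be long. The forecaster concluded that the transition state would be central.

That is everything the structures offered, so we clear a corner of the board for the calculation. Here the level is PBE0-D3(BJ)/def2-TZVP//B3LYP-D3(BJ)/def2-SVP in the gas phase, energies are told in electronic energy and a barrier is measured from the reactant at its lowest located minimum, save where something else is named. We take the energies of the step next. From one end of the step to the other we have a -43.8 kcal/mol reaction energy at PBE0-D3(BJ)/def2-TZVP//B3LYP-D3(BJ)/def2-SVP in the gas phase, in electronic energy, between the reactant and the product, each at its lowest located minimum. The climb itself comes out as a barrier of 18.8 kcal/mol at PBE0-D3(BJ)/def2-TZVP//B3LYP-D3(BJ)/def2-SVP in the gas phase, in electronic energy, above the reactant at its lowest located minimum. The blind forecast of 22.0 kcal/mol for the barrier in electronic energy above the reactant at its lowest located minimum at PBE0-D3(BJ)/def2-TZVP//B3LYP-D3(BJ)/def2-SVP in the gas phase lies 3.2 kcal/mol over the calculated value.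

Next come the two bonds of the drawing, and we begin at the oxygen end. There the calculation starts us at O8-C3 measuring 1.44 Å at the reactant end of the path and takes us to O8-C3 measuring 1.81 Å at the transition state. The forecast of 2.10 Å for O8-C3 is 0.29 Å longer than the calculated value.

We walk around the ring to the carbon end. The optimised structure has C9-C1 measuring 2.55 Å. The forecast of 2.30 Å for C9-C1 is 0.25 Å shorter than the calculated value. Next comes C9-C1 measuring 1.55 Å at the product end of the path.

Let us sketch the saddle point itself. It is a chair: the six reacting atoms lie roughly as in the chair form of cyclohexane. To describe the bonding in that ring we need one convention on the board. By bond order is meant the Wiberg bond order in the IAO basis, by charge the IAO charge, at B3LYP-D3(BJ)/def2-SVP. Of the two bonds drawn as becoming double, we find C4-O8 with a bond order of 1.22 at the transition state and C3-C6 with a bond order of 1.24. Of the two drawn as becoming single, we find C9-C4 with a bond order of 1.45 and C6-C1 with a bond order of 1.65.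

What happens to the charges on the ring atoms? O8 carries -0.37 e on O8 at the reactant end of the path and then -0.42 e on O8 at the transition state. C3 carries 0.04 e on C3 at the reactant end of the path and then -0.03 e on C3 at the transition state. C1 carries -0.27 e on C1 at the reactant end of the path and then -0.21 e on C1 at the transition state. C9 carries -0.37 e on C9 at the reactant end of the path and then -0.37 e on C9 at the transition state.

Now we look at the motion across the top of the climb, which has a single imaginary frequency of 480i cm-1. Of the stretching of the two forming and breaking bonds in the imaginary mode, O8-C3 makes up 77%. We widen our view to the whole path. Along the path the bonds change in one stage, and along the path O8-C3 changes before C9-C1.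

One last pair of bonds remains on the board, the two that form and break. They stand at C9-C1 with a bond order of 0.23 at the transition state and O8-C3 with a bond order of 0.50. At the transition state, O8-C3 is further along than C9-C1. C9-C1 has made 24% of its change in bond order at the transition state, and O8-C3 has made 45% of its change in bond order. The two forming and breaking bonds have made 34% of their change in bond order on average. The blind forecast that the transition state would be central does not hold: the saddle point is early.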